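Notes to self, aziridine opening. The aziridine `C[S:4](=O)(=O)[N:3]1C[CH2:8]1` is a three-membered ring. N3 carries a methylsulfonyl group through S4, and C8, its neighbour in the ring, is an unsubstituted methylene. The partner `CC[O-:1]` is ethoxide, with the negative charge on O1 and an ethyl group behind it.

The whole step as drawn: `CC[O-:1].C[S:4](=O)(=O)[N:3]1C[CH2:8]1>>CC[O:1][CH2:8]C[N-:3][S:4](C)(=O)=O`

The step drawn here, read from left to right, is a ring opening of an aziridine by an anionic nucleophile.

Reading the two sides, O1-C8 forms and C8-N3 breaks, which opens the ring and leaves the negative charge on N3.

What should the height be, from the structures alone? The forecaster reasoned that releasing the energy stored in the three-membered ring would pull the barrier down. The sulfonyl group should weaken the ring carbon-nitrogen bonds, and it should spread the charge arriving on N3 over its two oxygens. The forecaster thought ethoxide a strong nucleophile and C8 an open target. It reasoned that the medium would hold the localised ethoxide charge best at the start, and that this would keep the barrier from collapsing.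

For the overall step, the forecaster reasoned that three things would push the same way: a new carbon-oxygen bond replacing a ring carbon-nitrogen bond, the loss of the ring, and charge passing from a localised oxygen to a delocalised sulfonamide nitrogen. The forecaster concluded that the step should run strongly downhill.

Now the convention for everything below. Unless something else is named, an energy here is an electronic energy at ωB97M-V/def2-TZVP on geometries from B3LYP-D3(BJ)/ma-def2-SVP (with p functions on hydrogen) in a conductor-like polarizable continuum model of methanol, and a barrier is counted from the separated molecules; the geometries were optimised in that medium too.

The calculation finds a barrier of 7.3 kcal/mol in electronic energy above the separated molecules at ωB97M-V/def2-TZVP//B3LYP-D3(BJ)/ma-def2-SVP (with p functions on hydrogen) in a conductor-like polarizable continuum model of methanol.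

The blind forecast of 14.0 kcal/mol for the barrier in electronic energy above the separated molecules at ωB97M-V/def2-TZVP//B3LYP-D3(BJ)/ma-def2-SVP (with p functions on hydrogen) in a conductor-like polarizable continuum model of methanol lies 6.7 kcal/mol over the calculated value.

That is one number for one saddle point, and the kind of energy can be changed. Zero-point energy comes next, with a barrier of 7.8 kcal/mol in electronic energy with zero-point energy above the separated molecules at ωB97M-V/def2-TZVP//B3LYP-D3(BJ)/ma-def2-SVP (with p functions on hydrogen) in a conductor-like polarizable continuum model of methanol.

The enthalpy of activation is the difference in enthalpy between the saddle point and the separated molecules, meaning electronic energy plus the zero-point, thermal and pressure-volume terms.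

Here that quantity appears as a barrier of 7.8 kcal/mol in enthalpy above the separated molecules at ωB97M-V/def2-TZVP//B3LYP-D3(BJ)/ma-def2-SVP (with p functions on hydrogen) in a conductor-like polarizable continuum model of methanol.

Free energy is the next stop, starting from a barrier of 18.7 kcal/mol in free energy (harmonic, 1 atm) above the separated molecules at ωB97M-V/def2-TZVP//B3LYP-D3(BJ)/ma-def2-SVP (with p functions on hydrogen) in a conductor-like polarizable continuum model of methanol.

Seen as a shift, going from electronic energy to free energy (harmonic, 1 atm) at B3LYP-D3(BJ)/ma-def2-SVP (with p functions on hydrogen) in a conductor-like polarizable continuum model of methanol raises the barrier, counted from the separated molecules, by 11.4 kcal/mol.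

The treatment of the low modes comes in with a barrier of 19.6 kcal/mol in free energy (low modes after Grimme, 1 atm) above the separated molecules at ωB97M-V/def2-TZVP//B3LYP-D3(BJ)/ma-def2-SVP (with p functions on hydrogen) in a conductor-like polarizable continuum model of methanol.

The standard state is the last switch, and the harmonic route then has a barrier of 16.8 kcal/mol in free energy (harmonic, 1 M) above the separated molecules at ωB97M-V/def2-TZVP//B3LYP-D3(BJ)/ma-def2-SVP (with p functions on hydrogen) in a conductor-like polarizable continuum model of methanol.

The route with the low modes treated ends at a barrier of 17.7 kcal/mol in free energy (low modes after Grimme, 1 M) above the separated molecules at ωB97M-V/def2-TZVP//B3LYP-D3(BJ)/ma-def2-SVP (with p functions on hydrogen) in a conductor-like polarizable continuum model of methanol.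

Back to electronic energy, now varying the functional on fixed structures. Keeping the structures of the saddle point and of the minima on both sides as B3LYP-D3(BJ)/ma-def2-SVP (with p functions on hydrogen) gave them, the barrier in electronic energy above the separated molecules in a conductor-like polarizable continuum model of methanol is 8.1 kcal/mol at B3LYP-D3(BJ)/ma-def2-SVP (with p functions on hydrogen), 5.5 kcal/mol at B3LYP-D3(BJ)/def2-TZVP, 9.3 kcal/mol at M06-2X/def2-TZVP, 7.1 kcal/mol at PBE0-D3(BJ)/def2-TZVP and 7.3 kcal/mol at ωB97M-V/def2-TZVP.

The continuum is the last thing to vary. Going from the gas phase to a conductor-like polarizable continuum model of methanol at B3LYP-D3(BJ)/ma-def2-SVP (with p functions on hydrogen), both on the geometries optimised in a conductor-like polarizable continuum model of methanol, in electronic energy, raises the barrier, counted from the separated molecules, by 22.5 kcal/mol.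

Swapping the continuum, going from the gas phase to a conductor-like polarizable continuum model of dichloromethane at B3LYP-D3(BJ)/ma-def2-SVP (with p functions on hydrogen), both on the geometries optimised in a conductor-like polarizable continuum model of methanol, in electronic energy, raises the barrier, counted from the separated molecules, by 20.5 kcal/mol.

With the third one, going from the gas phase to a conductor-like polarizable continuum model of water at B3LYP-D3(BJ)/ma-def2-SVP (with p functions on hydrogen), both on the geometries optimised in a conductor-like polarizable continuum model of methanol, in electronic energy, raises the barrier, counted from the separated molecules, by 22.9 kcal/mol.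

Now where the step leads, once `CCOCC[N-]S(C)(=O)=O` has formed.

The path has a reaction energy in electronic energy between the minima at the two ends of the path at ωB97M-V/def2-TZVP//B3LYP-D3(BJ)/ma-def2-SVP (with p functions on hydrogen) in a conductor-like polarizable continuum model of methanol that comes to -42.1 kcal/mol.

It also shows a reaction energy in electronic energy between the minima at the two ends of the path at B3LYP-D3(BJ)/ma-def2-SVP (with p functions on hydrogen) in a conductor-like polarizable continuum model of methanol that comes to -39.8 kcal/mol.

The two sides have a reaction energy in electronic energy between the separate, relaxed molecules of the two sides at ωB97M-V/def2-TZVP//B3LYP-D3(BJ)/ma-def2-SVP (with p functions on hydrogen) in a conductor-like polarizable continuum model of methanol that comes to -44.9 kcal/mol.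

The blind forecast of -36.0 kcal/mol for the reaction energy in electronic energy between the separate, relaxed molecules of the two sides at ωB97M-V/def2-TZVP//B3LYP-D3(BJ)/ma-def2-SVP (with p functions on hydrogen) in a conductor-like polarizable continuum model of methanol lies 8.9 kcal/mol over the calculated value.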